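Which bonds have to be made and broken in the step `N#C[C:8]1=[C:5](C#N)[C@H:10]2[CH2:1][CH2:7][C@@H:2]1[CH:9]=[C:6]2c1ccco1>>N#C[c:8]1[c:5](C#N)[cH:10][c:6](-c2ccco2)[cH:9][cH:2]1.[CH2:1]=[CH2:7]`, and what is each molecule on its two sides?

As drawn, from left to right, this step is a retro-Diels-Alder loss of an alkene from a bicyclooctadiene to an arene.

Two bonds have to break, C10-C1 and C2-C7. What is new on the product side lies between atoms that are joined already: C7-C1 rises to a double bond, and C10-C5, C10-C6, C8-C2 and C2-C9 gain double-bond character. C5-C8 and C9-C6 are drawn as double bonds in the reactant and as bonds of a benzene ring in the product.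

The reactant `N#C[C:5]1=[C:8](C#N)[C@H:2]2[CH:9]=[C:6](c3ccco3)[C@@H:10]1[CH2:1][CH2:7]2` is a bicyclic compound with C10 and C2 as its bridgeheads, each carrying one hydrogen. Three two-carbon bridges join them: one runs through C5 and C8, one through C6 and C9, and one through C1 and C7. The bridge of C5 and C8 holds a double bond with a cyano group on each carbon. The bridge of C6 and C9 also holds a double bond; C9 carries one hydrogen, and C6 carries a furan ring, joined through the ring carbon next to the furan oxygen. The remaining bridge is saturated, with C1 and C7 as methylene groups.

Two molecules stand on the product side. One is `N#C[c:8]1[cH:2][cH:9][c:6](-c2ccco2)[cH:10][c:5]1C#N`, in which C8, C5, C10, C6, C9 and C2 make up a six-membered ring; the furan ring on C6 stands para to the cyano group on C8 and meta to the one on C5. The other is ethene, `[CH2:1]=[CH2:7]`, made of C1 and C7.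

The energies are electronic, in the gas phase; only the level of the energy changes: the geometries are those of B3LYP-D3(BJ)/def2-SVP; each reaction energy is taken between the separate, relaxed molecules of the two sides.

For this step the calculation gives a reaction energy of 4.0 kcal/mol at M06-2X/def2-TZVP and of 7.3 kcal/mol at ωB97M-V/def2-TZVP; that is a shift of +3.3 kcal/mol.

For this class (149 counted steps), the shift has its median at +3.3 kcal/mol; +2.9 kcal/mol to +3.8 kcal/mol holds eight of ten; this step, one of those counted, lies inside that span.

Given a further step of the class, its reaction energy at M06-2X/def2-TZVP plus 3.3 kcal/mol stands for the one at ωB97M-V/def2-TZVP, allowing 0.5 kcal/mol, as far as that span reaches from the median; the margin tells how well the one level can stand in for the other in this class, not how accurate either is.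

Worked on this step, 4.0 kcal/mol plus 3.3 kcal/mol makes 7.3 kcal/mol: the value at ωB97M-V/def2-TZVP, to the tenth.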